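`C[C:7]1=[N:5]N[CH:3]=[N:4]C1`

Let us start with the bonds, class. Two new bonds have to be made: C7-N4 forms, and C3-N5 forms. Look at the starting ring, `C[C:7]1=[N:5]N[CH:3]=[N:4]C1`. It is a ring of six atoms as drawn, with a methyl group on C7. C7 is drawn with a double bond to N5, and C3 with a double bond to N4. What happens to those two double bonds? C7-N5 drops to a single bond, and C3-N4 drops to a single bond. You see that nothing breaks outright. The two double bonds lie across the ring from each other, and each carbon reaches for the nitrogen of the other pair.

What does that leave you with? The product is `C[C:7]12C[N:4]1[CH:3]1N[N:5]12`. Follow the labels round it. C7, N4 and the methylene carbon close a ring of three atoms as drawn. C3, N5 and the nitrogen that carries hydrogen close another of the same size.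

And the saddle point? There the reacting atoms C7, N5, C3 and N4 form a ring of four atoms. This saddle point and the minima on both sides of it were optimised at B3LYP-D3(BJ)/def2-SVP, and every other level is a single point on those geometries.

Now the questions for today. How high is the barrier? How much does that figure move when you change the level?

You need a convention here: energies are given in electronic energy at B3LYP-D3(BJ)/def2-SVP in the gas phase, unless something else is named, and a barrier is counted from the minimum at the reactant end of the path.

Take the shifts in turn, beginning with the dispersion term. What does it do here? The answer is that at B3LYP-D3(BJ)/def2-SVP, in electronic energy, the D3(BJ) dispersion term moves the barrier, counted from the minimum at the reactant end of the path, by 0.6 kcal/mol, which counts as about the same.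

Next you change both functional and basis set. The calculation finds that in electronic energy in the gas phase, the change from B3LYP-D3(BJ)/def2-SVP to M06-2X/def2-TZVP//B3LYP-D3(BJ)/def2-SVP lowers the barrier, counted from the minimum at the reactant end of the path, by 9.2 kcal/mol.

And the remaining level? In electronic energy in the gas phase, the change from B3LYP-D3(BJ)/def2-SVP to ωB97M-V/def2-TZVP//B3LYP-D3(BJ)/def2-SVP lowers the barrier, counted from the minimum at the reactant end of the path, by 9.9 kcal/mol.

With the shifts in your notes, you can write down the barriers themselves: with the saddle point and the minima on both sides kept as optimised at B3LYP-D3(BJ)/def2-SVP, the barrier in electronic energy above the minimum at the reactant end of the path in the gas phase comes to 111.4 kcal/mol at B3LYP-D3(BJ)/def2-SVP, 110.8 kcal/mol at B3LYP/def2-SVP, 102.2 kcal/mol at M06-2X/def2-TZVP and 101.5 kcal/mol at ωB97M-V/def2-TZVP.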